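The groups on and next to the reacting atoms can be read straight from the drawing: `C/[N:3]=[C:6](\C)[O:5][c:4]1cccc(C(F)F)c1>>C[N:3]([C:6](C)=[O:5])[c:4]1cccc(C(F)F)c1`.

The step drawn here, read from left to right, is a Chapman rearrangement.

On the left stands one neutral molecule, an aryl imidate. N3 carries a methyl group and is joined to C6 by a double bond. C6 bears a second methyl group and a single bond to O5. O5 has two single bonds, one to C6 and one to C4. C4 belongs to a six-membered benzene ring and is the ring carbon that holds the oxygen. The two ring carbons next to C4 each carry a hydrogen atom. A difluoromethyl group sits meta to C4, and the two remaining ring carbons each carry a hydrogen atom as well. In the reactant, N3 and C4 have no bond between them; the chain N3, C6, O5, C4 links them through two atoms.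

Reactant and product are isomers, with one molecule on each side of the arrow and no atom gained or lost. The four bonds that change all lie along that chain. C4-O5 breaks, and C4-N3 forms as a new bond, so the ring passes from oxygen to nitrogen. O5-C6 rises to a double bond, and C6-N3 drops to a single bond. The product is an amide: N3 now bears three carbons, and O5 is a carbonyl oxygen bonded to C6 alone. Both methyl groups stay on their atoms, and the difluoromethyl group stays on its ring carbon, meta to C4.

B3LYP-D3(BJ)/def2-SVP, gas phase, for energies, geometries and harmonic frequencies alike; in this class one molecule passes through the saddle point, and both barriers count from the reactant at its lowest located minimum.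

Added here is the change in zero-point energy, the energy that a molecule's vibrations keep even at absolute zero.

39.4 kcal/mol in electronic energy, 37.8 kcal/mol with zero-point energy: a correction of -1.6 kcal/mol.

127 reactions of the class are counted: their median correction is -1.7 kcal/mol, and four of five run from -1.9 kcal/mol to -1.4 kcal/mol.

For a further reaction of the class: its electronic barrier less 1.7 kcal/mol, margin 0.3 kcal/mol: enough in at least four of five counted reactions.

Here: 39.4 kcal/mol less 1.7 kcal/mol leaves 37.7 kcal/mol, against 37.8 kcal/mol computed: 0.1 kcal/mol apart, inside the margin.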